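Student: What has to happen to the bonds in `C[C@]1([Si](C)(C)C)C[C@H:8]2[CH:7]=[N:6][C@@H:2]1[N:4]=[N:5]2>>C[C@]1([Si](C)(C)C)C[CH:8]=[CH:7][N:6]=[CH:2]1.[N:5]#[N:4]`, and how high is the barrier?

Tutor: Two bonds have to break, C8-N5 and N4-C2, and none forms between atoms not yet bonded. As drawn, from left to right, this step is a retro-Diels-Alder loss of dinitrogen from the bridged adduct of an azine and an alkene or allene. Look at the reactant, `C[C@]1([Si](C)(C)C)C[C@H:8]2[CH:7]=[N:6][C@@H:2]1[N:4]=[N:5]2`. C2 and C8 are its two bridgeheads, each bearing one hydrogen, and three bridges of two atoms run between them. One bridge is N4 and N5, joined by a double bond, with N4 on C2 and N5 on C8. Another is N6 and C7, also joined by a double bond, with N6 on C2 and C7 on C8. The remaining bridge is saturated: a methylene group on C8, and on C2 a quaternary carbon bearing a methyl group and a trimethylsilyl group. N5-N4 rises to a triple bond, and N4 and N5 leave as dinitrogen. In the six-membered ring left behind, `C[C@@]1([Si](C)(C)C)[CH:2]=[N:6][CH:7]=[CH:8]C1`, C8-C7 rises to a double bond, N6-C7 drops to a single bond, and C2-N6 rises to a double bond.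

Both barriers start from the reactant at its lowest located minimum; B3LYP-D3(BJ)/def2-SVP, gas phase, is the level of geometries, harmonic frequencies and energies alike; in this class one molecule passes through the saddle point. At absolute zero the vibrations still hold energy, the zero-point energy; its change up to the saddle point corrects the electronic barrier. This step's barrier: 6.9 kcal/mol in electronic energy, 5.0 kcal/mol with zero-point energy; the correction is -1.9 kcal/mol. 562 steps of the class are counted: their median correction is -1.9 kcal/mol, and four of five run from -2.0 kcal/mol to -1.7 kcal/mol; this step's correction lies inside that range. The rule to carry over: electronic barrier less 1.9 kcal/mol gives the barrier with zero-point energy, within 0.2 kcal/mol for at least four in five counted steps. On this step the rule predicts 5.0 kcal/mol, the calculation finds 5.0 kcal/mol, 0.0 kcal/mol away, inside the margin.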